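`C[C:8](C)(/[C:5](O)=[O+:6]\[CH2-:9])[CH3:2]`

Student: How high is the barrier for moving a methyl group from C8 to C9 in `[CH2-]/[O+]=C(/O)C(C)(C)C`, and what does the transition state look like?

Tutor: Let us begin where a forecaster began who had only the drawn structures to go on. The forecaster thought of the step as an alkyl transfer inside one molecule. It reasoned that the negatively charged carbon would act as the nucleophile and that the methyl carbon would act as the electrophile. The forecaster pictured the quaternary carbon as the leaving group, whose departing electron pair should be taken up by the neighbouring carbon-oxygen unit. The forecaster argued that the separated charges of the reactant should give the step a strong push toward the neutral product. Against this, it reasoned that the migrating methyl group would have to bridge a small ring and could not reach the linear backside arrangement that such a transfer would want. Weighing the bent geometry against the push and the closeness of the two ends, the forecaster expected a moderate barrier. On the position of the saddle point, the forecaster argued that a product of much lower energy should keep the transition state from being late, and that a methyl group in flight would sit roughly midway between the carbon it leaves and the carbon it joins. It therefore guessed a central transition state. The forecaster also expected the breaking bond to be somewhat the shorter of the two, since it thought of the carbanion as a soft and diffuse nucleophile.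

Now look at the labelled reaction, `C[C:8](C)(/[C:5](O)=[O+:6]\[CH2-:9])[CH3:2]>>C[C:8](C)=[C:5](O)[O:6][CH2:9][CH3:2]`. As drawn, C9-C2 forms and C2-C8 breaks. The product `CCOC(O)=C(C)C` carries an ethyl ether where the reactant had the charged oxygen and its methylene carbon.

Geometry comes next. In the optimised reactant we find C2-C8 measuring 1.55 Å at the reactant end of the path. At the saddle point the calculation has C2-C8 measuring 2.10 Å at the transition state. For this breaking bond, the forecast of 2.05 Å for C2-C8 came out 0.05 Å too short, which counts as a hit. The other distance to ask about belongs to the new bond, and the same structure shows C9-C2 measuring 2.38 Å. The forecast of 2.25 Å for C9-C2 came out 0.13 Å too short, which counts as a hit. Once the methyl group has arrived, the path ends with C9-C2 measuring 1.52 Å at the product end of the path.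

How far have the bonds come at that point? A word on the quantities: charges are IAO charges and bond orders are Wiberg bond orders in the IAO basis, at B3LYP-D3(BJ)/def2-SVP. By that measure, C2-C8 has made 48% of its change in bond order at the transition state, and C9-C2 has made 41% of its change in bond order. Over both, the two forming and breaking bonds have made 44% of their change in bond order on average. The same analysis yields a synchronicity of 0.92 at the transition state, and the path has a single stage. On the position of the saddle point along the path, the blind forecast that the transition state would be central holds: this is a central transition state.

That leaves the energy, your main question. The convention is this: barriers are counted from the minimum at the reactant end of the path; unless something else is named they are given in electronic energy, in the gas phase, at ωB97M-V/def2-TZVP//B3LYP-D3(BJ)/def2-SVP. From start to finish the computed path shows a reaction energy of -59.6 kcal/mol in electronic energy between the minima at the two ends of the path at ωB97M-V/def2-TZVP//B3LYP-D3(BJ)/def2-SVP in the gas phase. The climb to the saddle point is a barrier in electronic energy above the minimum at the reactant end of the path at ωB97M-V/def2-TZVP//B3LYP-D3(BJ)/def2-SVP in the gas phase that comes to 39.2 kcal/mol. Regarding that height, the blind forecast of 28.0 kcal/mol for the barrier in electronic energy above the minimum at the reactant end of the path at ωB97M-V/def2-TZVP//B3LYP-D3(BJ)/def2-SVP in the gas phase came out 11.2 kcal/mol too low.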